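In `FC(F)(F)[C:2]1=[C:6](c2ccccc2)[CH2:9][N:7]=[N:3][CH2:4]1>>FC(F)(F)[C:2]([C:6](c1ccccc1)=[CH2:9])=[CH2:4].[N:7]#[N:3]`, the bonds that have to be broken are C9-N7 and C4-N3, and those that have to be made are multiple bonds between atoms already joined: C9-C6, C2-C4 and N3-N7. As drawn, from left to right, this step is a retro-Diels-Alder loss of dinitrogen from a 3,6-dihydropyridazine to a diene.

The reactant is a single neutral molecule built on a six-membered ring of four carbon atoms and two nitrogen atoms. The ring runs C2, C6, C9, N7, N3, C4 and closes back on C2. C2 and C6 share the carbon-carbon double bond of the ring, and N3 and N7 share its nitrogen-nitrogen double bond. The two methylene carbons connect these two units: C9 links C6 to N7, and C4 links C2 to N3. Beyond the ring, C2 bears a trifluoromethyl group and C6 bears a phenyl group. Each methylene carbon carries two hydrogens, and neither nitrogen carries any substituent.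

All six ring atoms take part in the bond changes, while the substituents keep their own bonds and stay on the same carbons. C9-N7 breaks and C4-N3 breaks in the same step, and the ring opens at both places. C6-C2 drops to a single bond. C9-C6 rises to a double bond, and C2-C4 rises to a double bond. N3-N7, a double bond in the ring, is a triple bond in the product, and the two nitrogen atoms depart as a separate molecule of dinitrogen. One molecule thus gives two. The new carbon skeleton is an open chain of four carbons with a methylene end at C9 and another at C4, each now bound to its neighbour by a double bond and to nitrogen by none.

In this class one molecule passes through the saddle point; level, geometries and harmonic frequencies: B3LYP-D3(BJ)/def2-SVP; an ideal gas, 298.15 K, 1 atm; barriers count from the reactant at its lowest located minimum. Added here are the changes in zero-point energy and thermal enthalpy and the entropy term, which is minus the temperature times the change in entropy. The barrier goes from 10.9 kcal/mol in electronic energy to 8.7 kcal/mol in free energy: by -2.2 kcal/mol. By itself the entropy term is -0.5 kcal/mol: on one molecule's way to the saddle point, translation and nearly all rotation stay as they were. 337 reactions of the class are counted: their median correction is -1.9 kcal/mol, and four of five run from -2.3 kcal/mol to -1.3 kcal/mol; here it lies inside that range. What to try on a further reaction of the class: take off 1.9 kcal/mol, allow a margin of 0.6 kcal/mol; at least four cases in five stayed inside that. For this reaction the median correction gives 9.0 kcal/mol, the computed barrier 8.7 kcal/mol: a gap of 0.3 kcal/mol, inside the margin.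

How often such an estimate holds was counted on some computed cases of the class; for further cases it may hold less often.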